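The ketene `C[CH:7]=[C:2]=O` carries its methyl group on C7, next to a hydrogen, and C7 is doubly bonded to C2, which holds nothing but C7 and its oxygen. In the ketene `CC(C)C=[C:5]=[O:9]`, C5 is the central carbon: it is doubly bonded to O9 on one side and on the other to a carbon that bears an isopropyl group. O9 is the terminal atom of that ketene and carries no group at all. The drawn product is `CC(C)/C=[C:5]1\[O:9][C:2](=O)[C@H:7]1C`, and it has a four-membered ring with one oxygen in it. Its ring atoms are C5, C7, C2 and O9. Two bonds form, C7-C5 and C2-O9. C7-C2 drops to a single bond, and C5-O9 drops to a single bond. C7 ends up holding its methyl group and its hydrogen, C2 keeps its oxygen as a carbonyl group, and C5 stays doubly bonded to the carbon next to the isopropyl group.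

As drawn, from left to right, this step is a [2+2] cycloaddition of two ketenes to a 4-alkylidene beta-lactone (the diketene type).

The bond orders are of Wiberg's kind, in the IAO basis and the charges are IAO charges.

From the structures alone, one would expect a pairing of nucleophile and electrophile. The forecaster reasoned that C7 would be the electron-rich terminal carbon of its ketene and that C5 would be the strongly electrophilic central carbon of the other. C7-C5 should form first, and C2-O9 should still be long at the transition state. The forecaster assumed that the new carbon-carbon bond would build up negative charge on O9 and positive charge on C2. It reasoned that this attraction would then pull O9 onto C2 and complete the ring. The forecaster expected two distinct phases of bond formation on the path, and it expected the second to come behind the barrier. The forecaster judged the transition state to be central because the first bond would be partly made while the second would have barely started. The forecaster argued that the barrier should come from the loss of two pi bonds for two sigma bonds in a closing ring. It thought that the substituents meeting near C7 and C5 would add to that cost.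

For the energies that follow, barriers are counted from the complex of the two partners; unless something else is named they are given in electronic energy, in the gas phase, at B3LYP-D3(BJ)/def2-SVP. The atoms to watch along the path are those of the two new bonds, C7-C5 and C2-O9, and at each point the length and the bond order of both can be read beside the energy. In the calculation, 3% into the stretch of the path in which the bonds change, the electronic energy at B3LYP-D3(BJ)/def2-SVP in the gas phase stands at 9.0 kcal/mol above the complex of the two partners; C7-C5 is 2.42 Å long (bond order 0.10), C2-O9 is 2.80 Å long (0.02).

Where along the path does the saddle point stand? The transition state lies at 42% of the stretch of the path in which the bonds change. The state of the two new bonds at that saddle point is the next thing to look at. 42% into the stretch of the path in which the bonds change, the electronic energy at B3LYP-D3(BJ)/def2-SVP in the gas phase stands at 20.9 kcal/mol above the complex of the two partners; C7-C5 is 1.69 Å long (bond order 0.66), C2-O9 is 2.44 Å long (0.14). The blind forecast that the transition state would be central holds: judged by how far the bond changes have come, the transition state is central.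

How high is the climb to this structure? The calculation finds a barrier of 20.9 kcal/mol in electronic energy above the complex of the two partners at B3LYP-D3(BJ)/def2-SVP in the gas phase. Beside it stands a barrier of 20.6 kcal/mol in electronic energy above the complex of the two partners at ωB97M-V/def2-TZVP//B3LYP-D3(BJ)/def2-SVP in the gas phase. For the height of the climb, the blind forecast of 27.0 kcal/mol for the barrier in electronic energy above the complex of the two partners at B3LYP-D3(BJ)/def2-SVP in the gas phase lies 6.1 kcal/mol over the calculated value.

Do the two new bonds change together or one after the other? The place on the path where each bond passes the midpoint of its change is the measure to ask for. C7-C5 reaches half of its change at 33% of the stretch of the path in which the bonds change, and C2-O9 reaches half of its change at 69% of that stretch. At the saddle point itself, C7-C5 is further along than C2-O9 at the transition state. Concerning the sequence, the blind forecast that C7-C5 would change before C2-O9 along the path holds: along the path C7-C5 changes before C2-O9. The forecast that the path would run in two stages does not hold: the path has a single stage.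

Past the saddle point, the same two bonds are read once more, near the close of the stretch.

99% into the stretch of the path in which the bonds change, the electronic energy at B3LYP-D3(BJ)/def2-SVP in the gas phase stands at 11.0 kcal/mol below the complex of the two partners; C7-C5 is 1.51 Å long (bond order 0.96), C2-O9 is 1.44 Å long (0.92). At 99% of that stretch the path is not yet at its end: the energy there lies 17.0 kcal/mol above the minimum at the product end of the path. The step has a reaction energy of -28.0 kcal/mol in electronic energy between the minima at the two ends of the path at B3LYP-D3(BJ)/def2-SVP in the gas phase.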